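`COC(=O)[C:8](C)=[N+:4]=[N-:2].C[C:1]#[C:5]C(F)(F)F>>COC(=O)[C@@:8]1(C)[N:4]=[N:2][C:5](C(F)(F)F)=[C:1]1C`

`COC(=O)[C:8](C)=[N+:4]=[N-:2].C[C:1]#[C:5]CO>>COC(=O)[C@:8]1(C)[N:4]=[N:2][C:5](CO)=[C:1]1C`

The two reactions drawn here belong to one class: read from left to right, each is a 1,3-dipolar cycloaddition of a diazo compound to an alkyne.

The single change between the two structures lies on the alkyne: the trifluoromethyl member carries a trifluoromethyl group on C5, and the hydroxymethyl member carries a hydroxymethyl group on that same atom. The diazo partner is identical in the two members. It is a diazo ester: C8 bears a methyl group and a methyl ester group and is doubly bonded to the central nitrogen N4, which is in turn doubly bonded to the terminal nitrogen N2. N4 carries a formal positive charge and N2 a formal negative charge. The other partner is an internal alkyne, with C1 and C5 joined by a triple bond and a methyl group on C1. In each member two bonds form, C8-C1 and N2-C5, and no atom leaves either molecule. C8-N4 drops to a single bond, and C1-C5, a triple bond in the alkyne, is a double bond in the product. The varied group sits directly on a reacting atom. C5 is one end of the new bond N2-C5. Each product is a ring of five atoms, in the sequence C8, N4, N2, C5, C1. In this ring, C8 is a saturated carbon that keeps its methyl group and its ester group.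

Every barrier below is an electronic energy in the gas phase; both members' barriers are counted from the separated molecules; no lower barrier is named where the two lie within 1.0 kcal/mol; both levels use one set of geometries, optimised at B3LYP-D3(BJ)/def2-SVP.

The trifluoromethyl member's barrier stands at 20.7 kcal/mol and the hydroxymethyl member's at 22.3 kcal/mol at B3LYP/def2-SVP: the trifluoromethyl member has the lower barrier, by 1.6 kcal/mol.

At B3LYP-D3(BJ)/def2-SVP the barrier is 11.8 kcal/mol for the trifluoromethyl member and 13.2 kcal/mol for the hydroxymethyl member; the trifluoromethyl member's is the lower by 1.4 kcal/mol.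

Set against B3LYP/def2-SVP, B3LYP-D3(BJ)/def2-SVP moves the trifluoromethyl member's barrier by -8.9 kcal/mol and the hydroxymethyl member's by -9.1 kcal/mol; taken as the hydroxymethyl member's barrier less the trifluoromethyl member's, the gap is +1.6 kcal/mol at B3LYP/def2-SVP and +1.4 kcal/mol at B3LYP-D3(BJ)/def2-SVP, a move of 0.2 kcal/mol.

With 560 pairs of 484 reactions of this class counted, 6.9 kcal/mol is the median size of a barrier's move and 0.7 kcal/mol that of a gap's; eight of ten gaps move by 1.8 kcal/mol or less; the order that is called at B3LYP/def2-SVP, in 401 pairs, stands at B3LYP-D3(BJ)/def2-SVP in 318, is turned round in 18 and is too close to call in 65; this pair is among those counted.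

As for a further pair of this class, the gap at B3LYP-D3(BJ)/def2-SVP is usually found within 1.8 kcal/mol of the gap at B3LYP/def2-SVP; a barrier by itself moves by 6.9 kcal/mol in the median, at least twice as far as a gap (0.7 kcal/mol); these numbers leave aside how near either level comes to the truth.

Here the gap moves by 0.2 kcal/mol, which is within the allowance of 1.8 kcal/mol; the pair's order holds: the trifluoromethyl member has the lower barrier at B3LYP/def2-SVP and at B3LYP-D3(BJ)/def2-SVP.

How often such an estimate holds was counted on some computed cases of the class; for further cases it may hold less often.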